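Which groups sit at the reacting atoms of `[CH:7]#[CH:1].CCC[S:4][OH:3]>>CCC[S@:4]([CH:1]=[CH2:7])=[O:3]`? On the sulfenic acid `CCC[S:4][OH:3]`, S4 carries a propyl chain and O3, and O3 carries H3. On the alkyne `[CH:7]#[CH:1]`, C1 and C7 each bear one hydrogen and nothing else. The step drawn here, read from left to right, is a syn addition of a sulfenic acid to an alkyne over five centres, giving the vinyl sulfoxide. Which bonds change? Two bonds form and one breaks: C1-S4 forms, C7-H3 forms, and O3-H3 breaks. What is new in the product `[CH2:7]=[CH:1][S@:4](=[O:3])CCC`? The bond between C7 and C1, triple in the alkyne, is drawn double there, and the sulfur-oxygen bond, single in the acid, is drawn double too. C7 is now a methylene end holding the former H3, and S4, a stereocentre as drawn, bears the propyl chain, O3 and C1. Geometries from B3LYP-D3(BJ)/def2-SVP; on them electronic energies in the gas phase, barriers from the separated molecules. From B3LYP/def2-SVP to B3LYP-D3(BJ)/def2-SVP this step's barrier goes from 12.1 kcal/mol to 7.7 kcal/mol: by -4.4 kcal/mol. Computed alike, 338 steps of its class show a median move of -6.4 kcal/mol; between -9.1 kcal/mol and -5.1 kcal/mol fall eight of ten moves: this step lies over the upper end of that span. The B3LYP-D3(BJ)/def2-SVP barrier of a next step computed alike is estimated from its B3LYP/def2-SVP barrier by adding the class's median, and 2.7 kcal/mol is the allowance: eight of ten or more of the steps counted came within the allowance. With nothing added this step's barriers at B3LYP/def2-SVP and at B3LYP-D3(BJ)/def2-SVP lie 4.4 kcal/mol apart; after the median is added the sum, 5.7 kcal/mol, stands 2.0 kcal/mol away, within the allowance; the allowance is the greater distance from the median to an end of the span, so a step past the end nearer the median may still lie within it. The 338 steps counted include this step.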